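`CO[C:1]([O:3][CH2:7][C:2](c1ccccc1Cl)=[CH2:8])=[S:5]`

S5-C8 is the bond to be made and O3-C7 the bond to be broken in `CO[C:1]([O:3][CH2:7][C:2](c1ccccc1Cl)=[CH2:8])=[S:5]>>CO[C:1](=[O:3])[S:5][CH2:8][C:2](c1ccccc1Cl)=[CH2:7]`. As drawn, from left to right, this step is a [3,3] rearrangement of an O-allylic thiono compound to the S-allylic thiolo compound, drawn as one step. The left-hand molecule is a thionocarbonate: its central carbon, C1, carries a methoxy group, a double bond to the sulfur atom S5 and a single bond to the oxygen atom O3. O3 is joined to the methylene carbon C7, and C7 to C2, a vinylic carbon that bears an aryl ring and a double bond to the terminal methylene carbon C8. The aryl ring is a phenyl ring with a chlorine atom on the ring carbon next to the one joined to C2. The six atoms S5, C1, O3, C7, C2 and C8 form an open chain in this molecule, with S5 and C8 as its two ends, and these ends are the atoms of the new bond. The right-hand molecule is a thiolocarbonate and an isomer of the left-hand one. From left to right, C1-O3 rises to a double bond and S5-C1 drops to a single bond, which leaves S5 joined to both C1 and C8. At the other end of the chain, C7-C2 rises to a double bond and C2-C8 drops to a single bond: C7 is the terminal methylene carbon on this side, and C8 is a methylene carbon between S5 and C2. The geometries come from B3LYP-D3(BJ)/def2-SVP and stay the same at both levels; electronic energies in the gas phase are used throughout; a reaction energy is the difference between the reactant and the product, each at its lowest located minimum. For this step the calculation gives a reaction energy of -16.8 kcal/mol at B3LYP-D3(BJ)/def2-SVP and of -18.7 kcal/mol at ωB97M-V/def2-TZVP: the reaction energy shifts by -1.9 kcal/mol. For this class (344 counted steps), the shift has its median at -1.3 kcal/mol; -1.9 kcal/mol to -0.8 kcal/mol holds eight of ten; among those counted, this step lies at the lower end of that span. Given a further step of the class, the estimate of the reaction energy at ωB97M-V/def2-TZVP is the value at B3LYP-D3(BJ)/def2-SVP less 1.3 kcal/mol, give or take 0.6 kcal/mol, that span's farthest reach from its median; the margin tells how well the one level can stand in for the other in this class, not how accurate either is. Applied to this step, the rule turns -16.8 kcal/mol into -18.1 kcal/mol (less 1.3 kcal/mol), where ωB97M-V/def2-TZVP gives -18.7 kcal/mol, a gap of 0.6 kcal/mol, inside the margin.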